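`O=[C:8]1[CH2:2][C@@:6](c2ccccn2)(C(F)(F)F)[O:5]1>>O=[C:8]=[CH2:2].FC(F)(F)[C:6](c1ccccn1)=[O:5]`

`CC(=O)OC[C@:6]1(C(F)(F)F)[CH2:2][C:8](=O)[O:5]1>>CC(=O)OC[C:6](C(F)(F)F)=[O:5].O=[C:8]=[CH2:2]`

The pair shown is made of two reactions of a single class: from left to right as drawn, a [2+2] cycloreversion of a beta-lactone to a ketene and a carbonyl compound each time.

One change between the two structures: the group on C6. It is a 2-pyridyl group in the 2-pyridyl member and an acetoxymethyl group in the acetoxymethyl member.

Left-hand side of each reaction: one molecule, with a four-membered lactone ring. Going round that ring: C2, C8, O5, C6. Right-hand side: two separate molecules, ketene and a trifluoromethyl ketone. The ketene is identical in both reactions; the ketone carries the changed group.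

Bond changes, the same for both members: C2-C6 breaks and O5-C8 breaks. C2-C8 rises to a double bond, the carbon-carbon bond of the ketene. C6-O5 rises to a double bond, the carbonyl of the ketone.

Where the changed group sits: directly on C6, an atom whose bonds change, on both sides of the reaction. On the left C6 is a ring atom bonded to C2 and O5; on the right it is the carbonyl carbon of the ketone. In the 2-pyridyl member the atom bonded to C6 is a carbon of the pyridine ring, and the ring nitrogen is its neighbour, two bonds from C6. In the acetoxymethyl member the atom bonded to C6 is the methylene carbon, with the ester oxygen beyond it and the acetyl carbonyl further off.

What is compared throughout is the electronic reaction energy at B3LYP-D3(BJ)/def2-SVP; lower means more negative or less positive, and a lower member is named only where the two differ by more than 1.0 kcal/mol; in the solvent model no structure is relaxed again: reactants and products stand as optimised in the gas phase; either member's reaction energy is a difference between the separate, relaxed molecules of the two sides: right-hand side less left-hand side.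

The reaction energies in the gas phase are 33.2 kcal/mol (the 2-pyridyl member) and 36.4 kcal/mol (the acetoxymethyl member); the 2-pyridyl member's reaction energy is the lower of the two, by 3.2 kcal/mol.

In a conductor-like polarizable continuum model of toluene the reaction energy of the 2-pyridyl member is 32.7 kcal/mol and that of the acetoxymethyl member 36.0 kcal/mol; the difference comes to 3.3 kcal/mol, and the lower value belongs to the 2-pyridyl member.

The acetoxymethyl member's reaction energy less the 2-pyridyl member's equals the energy of an exchange on paper, in which the acetoxymethyl member's reaction runs forwards and the 2-pyridyl member's backwards.

Putting the conductor-like model of toluene in place of the gas phase shifts the 2-pyridyl member's reaction energy by -0.5 kcal/mol and the acetoxymethyl member's by -0.4 kcal/mol; that takes the difference from +3.2 kcal/mol to +3.3 kcal/mol: a change of 0.1 kcal/mol.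

For 170 pairs from 138 reactions of the class, 0.2 kcal/mol is the median size of a difference's change, 0.2 kcal/mol that of a reaction energy's shift; in eight pairs out of ten the change is 0.5 kcal/mol or less; for the 136 pairs that can be ranked in the gas phase, the ranking in the conductor-like model of toluene is the same in 135, reversed in none and too close to call in 1; this pair is part of that count.

If the pair is a new one of this class, the difference in the gas phase is kept as the estimate in the conductor-like model of toluene, with 0.5 kcal/mol either way covering eight cases out of ten; the ranking is kept in 135 of 136 ranked pairs; here the difference is no steadier than a single reaction energy, whose median shift is 0.2 kcal/mol against 0.2 kcal/mol; whether the continuum model is right in itself, these counts do not say.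

This pair: a change of 0.1 kcal/mol in the difference, within the 0.5 kcal/mol that covers eight pairs in ten; the ranking is the same both times: the 2-pyridyl member lies lower in the gas phase and in the conductor-like model of toluene.

How often such an estimate holds was counted on some computed cases of the class; for further cases it may hold less often.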